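`NC[CH:7]([OH:4])[CH2:1]O.[NH:3]=[CH2:6]`

Notes to self on this step. The bonds change inside a ring of six atoms: C1, C7, O4, H4, N3, C6, and round to C1 again. The whole thing is `NC[CH:7]([OH:4])[CH2:1]O.[NH:3]=[CH2:6]>>NC[CH:7]=[O:4].O[CH2:1][CH2:6][NH2:3]`.

Reading the reactants as drawn. `NC[CH:7]([OH:4])[CH2:1]O` has C7 carrying the hydroxyl group O4-H4, an aminomethyl group, and C1. C1 is a methylene with a hydroxyl group of its own. `[NH:3]=[CH2:6]` is the imine, with N3 double-bonded to the methylene C6. In the products, C7 and O4 sit in the aldehyde `NC[CH:7]=[O:4]`, and C1 sits in `O[CH2:1][CH2:6][NH2:3]`, bonded to C6.

The bookkeeping is two and two. C1-C6 forms and N3-H4 forms. C1-C7 breaks and H4-O4 breaks. Beside these, C7-O4 rises to a double bond and C6-N3 drops to a single bond. The hydroxymethyl carbon is handed from C7 to the imine carbon, and the hydroxyl hydrogen is handed from O4 to the imine nitrogen.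

Questions to put to the saddle point. How long are the four forming and breaking bonds there? How does the hydrogen handover compare with the carbon handover? Does C1 carry charge while it sits between its two carbon neighbours?

Geometry: the calculation gives lengths of 2.43 Å for C1-C6 and 1.05 Å for N3-H4 and 2.15 Å for C1-C7 and 1.60 Å for H4-O4 at the transition state.

A note on definitions: charges are IAO charges and bond orders are Wiberg bond orders in the IAO basis, at B3LYP-D3(BJ)/def2-SVP on the data set's geometries. On the hydrogen side, H4-O4 stands at 83% of its change in bond order at the transition state, and N3-H4 stands at 80% of its change in bond order. On the carbon side, C1-C7 stands at 53% of its change in bond order, and C1-C6 stands at 28% of its change in bond order. Comparing the two breaking bonds, H4-O4 is further along than C1-C7 at the transition state. Comparing the two forming bonds, at the transition state, N3-H4 is further along than C1-C6. Within the carbon handover, at the transition state, C1-C6 is less advanced than C1-C7.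

The two bonds that only change order come out as C7-O4 with a bond order of 1.44 at the transition state and C6-N3 with a bond order of 1.53.

On the charge question, the calculation gives C1 with a charge of -0.19 e, with C7 with a charge of 0.16 e and C6 with a charge of -0.07 e as its two carbon neighbours.

Which side does the saddle point look like? Averaged, the four forming and breaking bonds have made 61% of their change in bond order on average, and the saddle point is late.

Now the energies, with the convention stated once: what follows is electronic energy at B3LYP-D3/TZVP in the gas phase wherever nothing else is named, with each barrier counted from the separate reactants, each as the data set optimised it on its own. The energies are the RGD1 data set's own, at B3LYP-D3/TZVP; the set assigned the saddle point to this reaction with a trained classifier and reports no path followed from it at a DFT level; bond orders and charges are ours, at B3LYP-D3(BJ)/def2-SVP on the data set's geometries.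

How high is the climb? The calculation gives a 47.0 kcal/mol barrier in electronic energy at B3LYP-D3/TZVP in the gas phase (above the separate reactants, each as the data set optimised it on its own).

How do the two sides compare? The calculation gives a reaction energy of -8.5 kcal/mol in electronic energy at B3LYP-D3/TZVP in the gas phase (between the molecules of the two sides, each as the data set optimised it on its own).

For the way back, the calculation gives a 55.5 kcal/mol reverse barrier in electronic energy at B3LYP-D3/TZVP in the gas phase (above the separate products, each as the data set optimised it on its own). A second calculation, at the more reliable ωB97M-V/def2-TZVP//B3LYP-D3(BJ)/def2-SVP and with each molecule at its lowest located minimum, gives this step a forward barrier of 60.6 kcal/mol.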